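Read from the left of `FC(F)(F)c1ccc([C:6]#[CH:4])cc1.Cl[B:2](Cl)[Cl:8]>>FC(F)(F)c1ccc(/[C:6](=[CH:4]/[B:2](Cl)Cl)[Cl:8])cc1`, C6 of the triple bond bears a benzene ring, and that ring carries a trifluoromethyl group at the para position; C4, at the open end of the triple bond, bears one hydrogen. The step drawn here, read from left to right, is a haloboration of an alkyne, boron and the halogen adding to one side over four centres. The left side holds two molecules. One is a terminal aryl alkyne, `[CH:4]#[C:6]c1ccc(C(F)(F)F)cc1`. The other is boron trichloride, `Cl[B:2](Cl)[Cl:8]`, in which B2 is bonded to three chlorine atoms, Cl8 among them. The right side holds one molecule, the alkenyl dichloroborane `FC(F)(F)c1ccc(/[C:6]([Cl:8])=[CH:4]/[B:2](Cl)Cl)cc1`. Two bonds are new on that side: C4-B2 joins the terminal carbon to boron, and C6-Cl8 joins the ring-bearing carbon to chlorine. One bond is gone, B2-Cl8, as Cl8 passes from boron to C6. C4-C6, a triple bond on the left, is drawn as a double bond on the right. In the product, C4 carries its hydrogen and B2, while C6 carries the ring and Cl8 and has no hydrogen. Boron has three neighbours on each side of the arrow: three chlorine atoms on the left, and C4 with two chlorine atoms on the right. As drawn, the ring and B2 stand on opposite sides of the double bond, Cl8 and B2 stand on one side of it, and the hydrogen on C4 shares a side with the ring.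

One set of geometries, optimised at B3LYP-D3(BJ)/def2-SVP, serves both levels; by reaction energy is meant the difference between the separate, relaxed molecules of the two sides; the comparison is of electronic energies in the gas phase. This step's reaction energy is -21.4 kcal/mol at B3LYP-D3(BJ)/def2-SVP and -18.4 kcal/mol at B3LYP-D3(BJ)/def2-TZVP; that is a shift of +3.0 kcal/mol. Among the 62 steps counted for this class, the median shift is +3.1 kcal/mol and eight of ten fall between +2.4 kcal/mol and +4.0 kcal/mol; this step, one of those counted, lies inside that span. Given a further step of the class, the estimate of the reaction energy at B3LYP-D3(BJ)/def2-TZVP is the value at B3LYP-D3(BJ)/def2-SVP plus 3.1 kcal/mol, with a margin of 0.9 kcal/mol (how far the span above reaches from its median); the margin tells how well the one level can stand in for the other in this class, not how accurate either is. Worked on this step, -21.4 kcal/mol plus 3.1 kcal/mol makes -18.3 kcal/mol, against -18.4 kcal/mol at B3LYP-D3(BJ)/def2-TZVP, 0.1 kcal/mol away, inside the margin.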